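`C[N:8](C)Cc1ccccc1Cl.[CH3:3][Br:1]`

How high is the barrier of the step drawn here, and on which choices does the quoted number depend?

N8 in `C[N:8](C)Cc1ccccc1Cl` carries two methyl groups and a benzyl arm, and C3 in `[CH3:3][Br:1]` is a methyl carbon bonded to three hydrogens and Br1. The chlorine stands on the ring carbon next to the one that bears the benzylic methylene, and that methylene stands directly on N8. The step as drawn is `C[N:8](C)Cc1ccccc1Cl.[CH3:3][Br:1]>>C[N+:8](C)(Cc1ccccc1Cl)[CH3:3].[Br-:1]`. Two bonds change: N8-C3 forms and C3-Br1 breaks. A neutral amine and a neutral halide go in; an ion with a positive nitrogen and a bromide anion come out. As drawn, from left to right, this step is a Menshutkin reaction (an amine with an alkyl halide).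

From these structures the forecaster reasoned that N8 would attack C3 from the back side in one concerted step. It expected the two methyl groups to leave the lone pair on N8 accessible. The forecaster thought that C3 would be an excellent electrophilic site with bromide as a good leaving group. The ortho chlorine was expected to pull a little electron density away from the nitrogen through the benzylic carbon. The forecaster judged that this would make the amine a weaker nucleophile than a simple trialkylamine. The barrier should then reflect a somewhat deactivated amine meeting a good electrophile.

For the reaction energy the forecaster argued that the new carbon-nitrogen bond and the solvation of the ions would outweigh the lost carbon-bromine bond and the cost of separating charge. The forecaster expected the electron-poor benzyl group to make the ammonium ion slightly less stable. It concluded that the step would release energy.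

Now to the calculation. What follows is electronic energy at ωB97M-V/def2-TZVP on geometries from B3LYP-D3(BJ)/ma-def2-SVP (with p functions on hydrogen) in a conductor-like polarizable continuum model of acetonitrile wherever nothing else is named, with each barrier counted from the separated molecules; the geometries were optimised in that medium too. The calculation finds a 10.4 kcal/mol barrier in electronic energy above the separated molecules at ωB97M-V/def2-TZVP//B3LYP-D3(BJ)/ma-def2-SVP (with p functions on hydrogen) in a conductor-like polarizable continuum model of acetonitrile. The blind forecast of 22.0 kcal/mol for the barrier in electronic energy above the separated molecules at ωB97M-V/def2-TZVP//B3LYP-D3(BJ)/ma-def2-SVP (with p functions on hydrogen) in a conductor-like polarizable continuum model of acetonitrile lies 11.6 kcal/mol over the calculated value.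

Two molecules offer two places to start the count: the separated pair and the complex that they form. Starting from that complex, the count yields an 11.3 kcal/mol barrier in electronic energy above the complex of the two partners at ωB97M-V/def2-TZVP//B3LYP-D3(BJ)/ma-def2-SVP (with p functions on hydrogen) in a conductor-like polarizable continuum model of acetonitrile. Counted from the complex of the two partners the barrier in electronic energy at B3LYP-D3(BJ)/ma-def2-SVP (with p functions on hydrogen) in a conductor-like polarizable continuum model of acetonitrile is 2.3 kcal/mol higher than counted from the separated molecules. One caution: in a basis of this size each partner borrows the other's basis functions once the two are close, which lowers the complex and the transition state by a few kcal/mol against the separated molecules (basis-set superposition).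

Next comes the level of theory, with the geometries left as they are. With the saddle point and the minima on both sides kept as optimised at B3LYP-D3(BJ)/ma-def2-SVP (with p functions on hydrogen), the barrier in electronic energy above the separated molecules in a conductor-like polarizable continuum model of acetonitrile comes to 4.3 kcal/mol at B3LYP-D3(BJ)/ma-def2-SVP (with p functions on hydrogen), 9.4 kcal/mol at M06-2X/def2-TZVP, 8.2 kcal/mol at PBE0-D3(BJ)/def2-TZVP and 10.4 kcal/mol at ωB97M-V/def2-TZVP.

What remains is where the step leads. The step shows a reaction energy of -26.3 kcal/mol in electronic energy between the minima at the two ends of the path at ωB97M-V/def2-TZVP//B3LYP-D3(BJ)/ma-def2-SVP (with p functions on hydrogen) in a conductor-like polarizable continuum model of acetonitrile. It also shows a reaction energy of -28.4 kcal/mol in electronic energy between the minima at the two ends of the path at B3LYP-D3(BJ)/ma-def2-SVP (with p functions on hydrogen) in a conductor-like polarizable continuum model of acetonitrile. The two sides have a reaction energy of -23.9 kcal/mol in electronic energy between the separate, relaxed molecules of the two sides at ωB97M-V/def2-TZVP//B3LYP-D3(BJ)/ma-def2-SVP (with p functions on hydrogen) in a conductor-like polarizable continuum model of acetonitrile. The blind forecast of -8.0 kcal/mol for the reaction energy in electronic energy between the separate, relaxed molecules of the two sides at ωB97M-V/def2-TZVP//B3LYP-D3(BJ)/ma-def2-SVP (with p functions on hydrogen) in a conductor-like polarizable continuum model of acetonitrile lies 15.9 kcal/mol over the calculated value.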